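Notes to self on the carbon monoxide loss. The forecaster had the drawn structures, the bonds that change, the level, the medium and the question asked. It had no number from the calculation, so it had no energy, no length and no bond order to lean on. The step as drawn:

`C[C@@H:7]1[CH:4]=[C:9](c2ccccc2Cl)[CH2:2][C:3]1=[O:8]>>C/[CH:7]=[CH:4]/[C:9](c1ccccc1Cl)=[CH2:2].[C-:3]#[O+:8]`

As drawn, from left to right, this step is a cheletropic loss of carbon monoxide from a cyclic ketone to a diene.

First, what the drawing shows. The ring has five atoms: C3, C2, C9, C4 and C7. C3 carries O8 as the ring carbonyl, and its two ring neighbours are C2, a methylene, and C7, which bears the methyl group. C4-C9 is the ring double bond, and C9 bears the ortho-chlorophenyl group. C7-C3 and C2-C3 break, and no new bond between two atoms is drawn anywhere. C7-C4 rises to a double bond, C9-C2 rises to a double bond, and C4-C9 drops to a single bond. C3 leaves with O8 as carbon monoxide, and the open chain that stays behind is the diene `C=C(/C=C/C)c1ccccc1Cl`.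

Now the forecast. The forecaster reasoned that two strong carbon-carbon single bonds would have to be largely broken before the diene and the carbon monoxide triple bond paid anything back. A step like that should be demanding. The forecaster thought the methyl on C7 and the aryl on C9 would help only modestly. The forecaster expected an unsymmetric transition state with one bond further broken than the other. It reasoned that C7-C3 should be the bond further along because the methyl would stabilise the emerging terminus. It also reasoned that the departing carbon monoxide could swing away from the aryl side. The forecaster argued that both bonds would be heavily stretched at the top and that the diene would be largely formed there. The forecaster concluded that the transition state would be late.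

On to the energies. What follows is electronic energy at ωB97M-V/def2-TZVP on geometries from B3LYP-D3(BJ)/def2-SVP in the gas phase wherever nothing else is named, with each barrier counted from the reactant at its lowest located minimum. For the overall balance of the step the calculation has a reaction energy of 23.5 kcal/mol in electronic energy between the separate, relaxed molecules of the two sides at ωB97M-V/def2-TZVP//B3LYP-D3(BJ)/def2-SVP in the gas phase. The climb comes out as a barrier in electronic energy above the reactant at its lowest located minimum at ωB97M-V/def2-TZVP//B3LYP-D3(BJ)/def2-SVP in the gas phase that comes to 54.5 kcal/mol. The blind forecast of 48.0 kcal/mol for the barrier in electronic energy above the reactant at its lowest located minimum at ωB97M-V/def2-TZVP//B3LYP-D3(BJ)/def2-SVP in the gas phase came out 6.5 kcal/mol too low.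

What does the path look like? The path runs in one stage. It starts from C7-C3 measuring 1.54 Å at the reactant end of the path, next to C2-C3 measuring 1.53 Å. The optimised structure at the top has C7-C3 measuring 2.19 Å at the transition state. The forecast of 2.35 Å for C7-C3 came out 0.16 Å too long. The bond on the methylene side of C3 comes in as C2-C3 measuring 2.03 Å. The forecast of 2.05 Å for C2-C3 came out 0.02 Å too long, which counts as a hit.

Next, bonding. The bond orders are of Wiberg's kind, in the IAO basis and the charges are IAO charges, at B3LYP-D3(BJ)/def2-SVP. The carbon chain of the diene shows C7-C4 with a bond order of 1.42 at the transition state, C9-C2 with a bond order of 1.35 and C4-C9 with a bond order of 1.38. The leaving unit has C3-O8 with a bond order of 2.23. The carbonyl carbon goes from 0.39 e on C3 at the reactant end of the path to 0.20 e on C3 at the transition state. How far have the two breaking bonds come? C7-C3 has made 62% of its change in bond order, and C2-C3 has made 52% of its change in bond order. On average the two breaking bonds stand at 57% of their change in bond order. The pair shows a synchronicity of 0.92 at the transition state. As for the position of the saddle point along the path, the blind forecast that the transition state would be late does not hold: this is a central transition state.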